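`C[C@@H:6]1[CH:2]=[C:1](c2ccncc2)[CH2:3][C:8](=O)[O:5]1`

Two bonds have to be broken, C3-C8 and C6-O5; no pair of unbonded atoms becomes joined. Both lie in the ring of `C[C@@H:6]1[CH:2]=[C:1](c2ccncc2)[CH2:3][C:8](=O)[O:5]1`, and the whole change is written `C[C@@H:6]1[CH:2]=[C:1](c2ccncc2)[CH2:3][C:8](=O)[O:5]1>>C/[CH:6]=[CH:2]\[C:1](c1ccncc1)=[CH2:3].O=[C:8]=[O:5]`. The reactant is a cyclic ester with a six-membered ring of five carbon atoms and one oxygen atom. The ring runs O5, C8, C3, C1, C2, C6 and back to O5. C8 is the carbonyl carbon of the ester group: it bears the exocyclic oxygen atom and is bonded to the ring oxygen O5. C3 is a methylene group between C8 and C1. C1 and C2 are the two carbons of the ring double bond; C2 carries one hydrogen, and C1 carries the pyridine ring, joined through the ring carbon opposite the nitrogen. C6 is the stereogenic centre of the reactant: it bears a methyl group and one hydrogen, and it is bonded to C2 and O5. In the same step, C3-C1 rises to a double bond, C2-C6 rises to a double bond, and C1-C2 drops to a single bond. O5-C8 also rises to a double bond, and C8 leaves with its two oxygen atoms as carbon dioxide, `O=[C:8]=[O:5]`. The exocyclic oxygen atom on C8 becomes the second oxygen of that molecule, beside O5. The organic product is the diene `C/[CH:6]=[CH:2]\[C:1](c1ccncc1)=[CH2:3]`, whose four diene carbons run C3, C1, C2, C6. C3 ends up as a terminal methylene group. The pyridine ring stays on C1, an internal diene carbon that bears no hydrogen. C2 keeps its one hydrogen. C6 keeps its methyl group and its hydrogen and has ceased to be a stereogenic centre; as drawn, the methyl group and C1 stand cis across its double bond to C2. All bonds of the pyridine ring and of the methyl group stay as drawn in the reactant. A card of this reaction's class is counted over 55 reactions that we have computed ourselves, each with a path that joins its two ends; each is, as drawn, a retro-hetero-Diels-Alder loss of carbon dioxide from a 3,6-dihydro-2-pyranone to a diene; all of them are computed here along the path that forms the new stereogenic double bond in the (Z) form, and start from a 3,6-dihydro-2-pyranone with groups at position 6 and on the double bond. Energies are electronic energies at ωB97M-V/def2-TZVP//B3LYP-D3(BJ)/def2-SVP in the gas phase; a barrier counts from the minimum at the reactant end of the path. From 42.1 kcal/mol to 50.2 kcal/mol run the middle eight tenths of the card's barriers; the median of all is 46.4 kcal/mol. How far such an estimate carries, the members show: left out in turn and given the median of the others, they are missed by 2.9 kcal/mol on the mean; for 31% of them the estimate lies within two kcal/mol. For this reaction the estimate, the median of the other members, is 46.4 kcal/mol. The calculation gives a barrier of 49.7 kcal/mol. Among the card's barriers this one lies inside the span that holds eight of ten. At 3.3 kcal/mol too low, the estimate's miss is about as large as the card's mean error of 2.9 kcal/mol. At the saddle point, for C3-C8 eight of ten of the card's reactions have 1.72 Å to 1.79 Å, the card estimates 1.76 Å, and the calculation gives 1.77 Å; for C6-O5 eight of ten of the card's reactions have 2.19 Å to 2.29 Å, the card estimates 2.25 Å, and the calculation gives 2.26 Å. As judged by how far its bonds have changed, the saddle point is central.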